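Which bonds change, between which atoms, and what does each reacting atom carry in `CN(C)C(=O)[CH:5]=[N+:7]=[N-:4].C/[CH:1]=[CH:3]/C=O>>CN(C)C(=O)[C@H:5]1[N:7]=[N:4][C@H:1](C)[C@H:3]1C=O`?

The bonds change in a ring of five reacting atoms at the saddle point: C5, N7, N4, C1 and C3. The step drawn here, read from left to right, is a 1,3-dipolar cycloaddition of a diazo compound to an alkene.

The diazo compound holds a chain of three atoms, C5, N7 and N4. C5 carries one hydrogen and the carbonyl carbon of a dimethylamide group, and a double bond joins it to N7. N7 bears the formal positive charge and is joined by a double bond to N4, the terminal atom, which bears the formal negative charge. The alkene is an aldehyde with a chain of four carbons. Its double bond joins C1 and C3 and is drawn trans. C1 carries a methyl group and one hydrogen; C3 carries one hydrogen and the formyl group.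

Two bonds form. C5-C3 forms between the amide-bearing carbon of the diazo compound and the formyl-bearing carbon of the alkene. N4-C1 forms between the terminal nitrogen and the methyl-bearing carbon. In the same step C5-N7 drops to a single bond and C3-C1 drops to a single bond. N7-N4 is drawn as a double bond on both sides of the arrow.

The product holds every atom of both molecules. It is a ring of five atoms as drawn, closed by the two new bonds, with a nitrogen-nitrogen double bond in it and no formal charges. C5 now bears the dimethylamide group, C3 the formyl group and C1 the methyl group, each with one hydrogen, and each of the three is drawn as a stereocentre.

In this class two molecules meet at the saddle point; level, geometries and harmonic frequencies: B3LYP-D3(BJ)/def2-SVP, gas phase; both barriers count from the separated molecules. The energy that vibrations keep at absolute zero, the zero-point energy, differs between starting point and saddle point: that difference is added. This reaction's barrier: 12.9 kcal/mol in electronic energy, 14.9 kcal/mol with zero-point energy; the correction is +2.0 kcal/mol. In the 641 reactions counted for this class the median correction is +1.6 kcal/mol, four in five from +1.2 kcal/mol to +2.0 kcal/mol. For a further reaction of the class: its electronic barrier plus 1.6 kcal/mol, margin 0.4 kcal/mol: enough in at least four of five counted reactions. 12.9 kcal/mol plus 1.6 kcal/mol makes 14.5 kcal/mol; computed: 14.9 kcal/mol; the gap, 0.4 kcal/mol, lies inside the margin.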